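Student: When people quote "the barrier" for a step like this one, which number do they mean, and how far apart can the candidates lie?

Tutor: Start with the drawing, since every number belongs to it: `CC(=O)[N-:2]/[N+:3](C)=[N:9]/C.c1csc([C:5]#[CH:8])c1>>CC(=O)[N:2]1[N:3](C)[N:9](C)[CH:8]=[C:5]1c1cccs1`. N2 carries the acetyl group and a formal negative charge. N3 carries a methyl group and the formal positive charge, and N9 carries another methyl group. On the alkyne, C5 bears the thiophene ring and C8 bears a hydrogen. N9-C8 forms, N2-C5 forms, and N9-N3 drops to a single bond. C8-C5 is drawn triple on the left and double on the right. The product holds a five-membered ring.

As drawn, from left to right, this step is a 1,3-dipolar cycloaddition of an azimine to an alkyne.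

From these structures the forecaster reasoned that the acetyl group would spread the negative charge of N2 and make that end a weaker nucleophile. It argued that this should add to the barrier. The thiophene ring should polarise the triple bond, and the forecaster judged that this would work slightly against N2 bonding to C5. The dipole should still be a reactive one. For the overall energy, two strong sigma bonds replacing two pi bonds should pay handsomely. The forecaster expected costs from the lost delocalisation of the dipole and from lone-pair repulsion among three adjacent nitrogens. The balance should still lie clearly with the product.

Now we need a convention. The level is ωB97M-V/def2-TZVP//B3LYP-D3(BJ)/def2-SVP in the gas phase and the energies are given in electronic energy, unless something else is named; a barrier is counted from the separated molecules. The calculation finds a barrier of 14.8 kcal/mol in electronic energy above the separated molecules at ωB97M-V/def2-TZVP//B3LYP-D3(BJ)/def2-SVP in the gas phase. On this height, the blind forecast of 15.0 kcal/mol for the barrier in electronic energy above the separated molecules at ωB97M-V/def2-TZVP//B3LYP-D3(BJ)/def2-SVP in the gas phase came out 0.2 kcal/mol too high, which counts as a hit.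

Now keep the saddle point and change the kind of energy. Zero-point energy enters next, giving a barrier of 15.8 kcal/mol in electronic energy with zero-point energy above the separated molecules at ωB97M-V/def2-TZVP//B3LYP-D3(BJ)/def2-SVP in the gas phase.

The enthalpy of activation is the heat content of the saddle point minus that of the separated molecules, with thermal energy and the pressure-volume term included. Here the step has a barrier of 15.4 kcal/mol in enthalpy above the separated molecules at ωB97M-V/def2-TZVP//B3LYP-D3(BJ)/def2-SVP in the gas phase.

Free energy comes after that, and the step then shows a barrier of 29.3 kcal/mol in free energy (harmonic, 1 atm) above the separated molecules at ωB97M-V/def2-TZVP//B3LYP-D3(BJ)/def2-SVP in the gas phase. Treating the low modes differently gives a barrier of 29.9 kcal/mol in free energy (low modes after Grimme, 1 atm) above the separated molecules at ωB97M-V/def2-TZVP//B3LYP-D3(BJ)/def2-SVP in the gas phase. The standard state is the last thing to change, which leaves a barrier of 27.4 kcal/mol in free energy (harmonic, 1 M) above the separated molecules at ωB97M-V/def2-TZVP//B3LYP-D3(BJ)/def2-SVP in the gas phase. With both changes in place, the step has a barrier of 28.0 kcal/mol in free energy (low modes after Grimme, 1 M) above the separated molecules at ωB97M-V/def2-TZVP//B3LYP-D3(BJ)/def2-SVP in the gas phase.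

Your question has a second side, because the method can change too. On the geometries optimised at B3LYP-D3(BJ)/def2-SVP, the saddle point's and those of the minima on both sides, the barrier in electronic energy above the separated molecules in the gas phase comes to 5.9 kcal/mol at B3LYP-D3(BJ)/def2-SVP, 12.8 kcal/mol at M06-2X/6-311+G(d,p), 5.1 kcal/mol at PBE0-D3(BJ)/def2-SVP and 14.8 kcal/mol at ωB97M-V/def2-TZVP. Measured against the functional that made the geometries, going from B3LYP-D3(BJ)/def2-SVP to M06-2X/6-311+G(d,p)//B3LYP-D3(BJ)/def2-SVP, in electronic energy in the gas phase, raises the barrier, counted from the separated molecules, by 6.8 kcal/mol. For the remaining functional, going from B3LYP-D3(BJ)/def2-SVP to PBE0-D3(BJ)/def2-SVP//B3LYP-D3(BJ)/def2-SVP, in electronic energy in the gas phase, moves the barrier, counted from the separated molecules, by 0.8 kcal/mol, which counts as about the same.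

Finally, the step leads to the ring. The path closes with a reaction energy in electronic energy between the minima at the two ends of the path at ωB97M-V/def2-TZVP//B3LYP-D3(BJ)/def2-SVP in the gas phase that comes to -48.7 kcal/mol. Beside it stands a reaction energy in electronic energy between the minima at the two ends of the path at B3LYP-D3(BJ)/def2-SVP in the gas phase that comes to -49.4 kcal/mol. The step also has a reaction energy in electronic energy between the separate, relaxed molecules of the two sides at ωB97M-V/def2-TZVP//B3LYP-D3(BJ)/def2-SVP in the gas phase that comes to -63.2 kcal/mol. The blind forecast of -42.0 kcal/mol for the reaction energy in electronic energy between the separate, relaxed molecules of the two sides at ωB97M-V/def2-TZVP//B3LYP-D3(BJ)/def2-SVP in the gas phase came out 21.2 kcal/mol too high.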